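Start with what sits on the reacting atoms. In `FC(F)[C:7]#[N+:6][S-:5]` the three-atom chain runs S5, N6, C7, with a formal plus on nitrogen and a formal minus on sulfur. C7 carries the difluoromethyl group, and S5 is the bare end of the chain. In `C[C:9]1=[CH:4]CCCC1=O` the double bond joins C4 and C9 inside a six-membered ring. C9 carries the methyl group and is bonded to the ketone carbon. C4 carries one hydrogen and is bonded to a ring methylene.

The chain has two ends and the double bond has two carbons, so the chain can lie across that bond in two ways. On path 1, C7-C9 forms and S5-C4 forms. On path 2, C7-C4 forms and S5-C9 forms. In both, C4-C9 drops to a single bond and N6-C7 drops from a triple to a double bond. Each product has a five-membered ring holding sulfur and nitrogen, fused to the old six-membered ring. Written out, path 1 is `FC(F)[C:7]#[N+:6][S-:5].C[C:9]1=[CH:4]CCCC1=O>>C[C@@:9]12C(=O)CCC[C@@H:4]1[S:5][N:6]=[C:7]2C(F)F` and path 2 is `FC(F)[C:7]#[N+:6][S-:5].C[C:9]1=[CH:4]CCCC1=O>>C[C@:9]12C(=O)CCC[C@H:4]1[C:7](C(F)F)=[N:6][S:5]2`. The company that C9 keeps differs: on path 1 it ends with four carbon neighbours, and on path 2 with three carbons and the sulfur.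

The forecaster reasoned that charge alone would point to path 1, with sulfur on C4 and C7 on C9. It thought that the difluoromethyl group would make C7 the electrophilic end. The forecaster judged that a new carbon-carbon bond at C9 would carry a penalty from the methyl group and the ketone carbon already there. It expected the difluoromethyl group on C7 to come close to that methyl group. The forecaster argued that sulfur would make a long bond and would cope well with a substituted carbon. It reasoned that C7 would reach the open position at C4 without much penalty. The forecaster expected that path 2 would have the lower barrier.

What follows is electronic energy at ωB97M-V/def2-TZVP on geometries from B3LYP-D3(BJ)/def2-SVP in the gas phase wherever nothing else is named, with each barrier counted from the separated molecules. The blind forecast that path 2 would have the lower barrier does not hold: the barrier in electronic energy above the separated molecules at ωB97M-V/def2-TZVP//B3LYP-D3(BJ)/def2-SVP in the gas phase on path 1, 3.5 kcal/mol, and that on path 2, 4.4 kcal/mol, are about the same.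

Now the two saddle points, bond by bond. The bond orders are of Wiberg's kind, in the IAO basis, at B3LYP-D3(BJ)/def2-SVP. The transition state is early in both paths. The pairing of C7 with C9 comes with lengths of 2.28 Å for C7-C9 and 2.63 Å for S5-C4 at the transition state of path 1. The pairing of C7 with C4 comes with lengths of 2.21 Å for C7-C4 and 3.02 Å for S5-C9 at the transition state of path 2.

With both geometries in hand, back to the barriers. In the calculation, the barrier in electronic energy above the separated molecules at ωB97M-V/def2-TZVP//B3LYP-D3(BJ)/def2-SVP in the gas phase of path 2 and that of path 1 lie 0.9 kcal/mol apart, which counts as about the same. Path 1 and path 2 lie too close to name a winner.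

Two measures of the forming bonds tell the saddle points apart. By bond order, the mean share of their change in bond order that the two forming bonds have made at the transition state of path 2, 22%, is smaller than that at the transition state of path 1, 30%. As for the synchronicity, the synchronicity at the transition state of path 1, 0.91, is larger than that at the transition state of path 2, 0.73.

For the products, the reaction energy in electronic energy between the separate, relaxed molecules of the two sides at ωB97M-V/def2-TZVP//B3LYP-D3(BJ)/def2-SVP in the gas phase on path 2, -56.6 kcal/mol, is lower than that on path 1, -54.2 kcal/mol. The method behind the geometries also gives a barrier for each path, and the barrier in electronic energy above the separated molecules at B3LYP-D3(BJ)/def2-SVP in the gas phase on path 2, -2.5 kcal/mol, is lower than that on path 1, -1.1 kcal/mol.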